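`C[C@@H:8]1[NH:6][C:2](=O)[CH2:7]1`

The bonds change within a ring of four reacting atoms at the saddle point: N6, C2, C7 and C8. In the reactant `C[C@@H:8]1[NH:6][C:2](=O)[CH2:7]1` these same atoms are joined N6 to C2, C2 to C7, C7 to C8 and C8 to N6; C2 carries the carbonyl oxygen and C8 a methyl group.

What has to happen to this molecule? The whole step is `C[C@@H:8]1[NH:6][C:2](=O)[CH2:7]1>>[H]/[N:6]=[CH:8]\C.O=[C:2]=[CH2:7]`. C8-C7 breaks and N6-C2 breaks. These are opposite sides of the square, so two fragments result. C7-C2 rises to a double bond in `O=[C:2]=[CH2:7]`, and C8-N6 rises to a double bond in `[H]/[N:6]=[CH:8]\C`.

Where were the structures found? The saddle point and the minima on both sides of it were optimised at B3LYP-D3(BJ)/def2-SVP in the gas phase. Each further level named below is a single point on those geometries.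

How high is the barrier, and how does its value depend on the level chosen? A convention comes before any energy: the level is B3LYP-D3(BJ)/def2-SVP in the gas phase and the energies are given in electronic energy, unless something else is named; a barrier is counted from the minimum at the reactant end of the path.

What does the geometry's own level give for the climb? The answer is a barrier of 62.7 kcal/mol in electronic energy above the minimum at the reactant end of the path at B3LYP-D3(BJ)/def2-SVP in the gas phase.

What do the two other levels give? The single points yield a barrier of 64.9 kcal/mol in electronic energy above the minimum at the reactant end of the path at M06-2X/def2-TZVP//B3LYP-D3(BJ)/def2-SVP in the gas phase. Next comes a barrier of 65.9 kcal/mol in electronic energy above the minimum at the reactant end of the path at ωB97M-V/def2-TZVP//B3LYP-D3(BJ)/def2-SVP in the gas phase.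

How do the fragments stand against the reactant? The optimised minima show a reaction energy in electronic energy between the minima at the two ends of the path at B3LYP-D3(BJ)/def2-SVP in the gas phase that comes to 33.5 kcal/mol. The single points on them lead to a reaction energy in electronic energy between the minima at the two ends of the path at M06-2X/def2-TZVP//B3LYP-D3(BJ)/def2-SVP in the gas phase that comes to 31.3 kcal/mol. Beside it stands a reaction energy in electronic energy between the minima at the two ends of the path at ωB97M-V/def2-TZVP//B3LYP-D3(BJ)/def2-SVP in the gas phase that comes to 32.2 kcal/mol.

What remains is the shift of the barrier against the geometry's own level, in the same order of levels. Going from B3LYP-D3(BJ)/def2-SVP to M06-2X/def2-TZVP//B3LYP-D3(BJ)/def2-SVP, in electronic energy in the gas phase, raises the barrier, counted from the minimum at the reactant end of the path, by 2.2 kcal/mol. Going from B3LYP-D3(BJ)/def2-SVP to ωB97M-V/def2-TZVP//B3LYP-D3(BJ)/def2-SVP, in electronic energy in the gas phase, raises the barrier, counted from the minimum at the reactant end of the path, by 3.2 kcal/mol.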